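`C[C:2]([CH:5]=[CH2:7])=[CH2:8].C[N:9]=[O:4]`

Notes on one change: the group on C2 of the diene. In one member it is methyl, `C=CC(=C)C`, in the other methylsulfonyl, `C=CC(=C)S(C)(=O)=O`, and the partner in both is `CN=O`. The reaction of the methyl member, labels in place: `C[C:2]([CH:5]=[CH2:7])=[CH2:8].C[N:9]=[O:4]>>C[C:2]1=[CH:5][CH2:7][N:9](C)[O:4][CH2:8]1`. The methylsulfonyl member carries the same labels: `CS(=O)(=O)[C:2]([CH:5]=[CH2:7])=[CH2:8].C[N:9]=[O:4]>>CS(=O)(=O)[C:2]1=[CH:5][CH2:7][N:9](C)[O:4][CH2:8]1`.

Reading the atoms off the drawing: two bonds form, C7-N9 and C8-O4, and the product has a six-membered ring made of C2, C5, C7, N9, O4 and C8. Nothing is drawn as breaking outright. N9-O4 drops to a single bond, C7-C5 and C2-C8 drop to single bonds, and C5-C2 rises to a double bond.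

Where does the group sit, then? On C2, an atom that gains no new bond partner while two of its bonds change order. C2 is bonded directly to C8, one end of the diene, and reaches C7, the other end, through C5. The varied group therefore stands on a reacting atom, with C8 next door and C7 two bonds away.

What I want to know: how high is the barrier in each member, and how far apart do the two lie? At the transition state, how far has C8-O4 come, the new bond at the end beside the group, and how far C7-N9, at the end away from it? Do the charges on the reacting atoms differ? Where does the step end?

Ground rules for the energies: the level is ωB97M-V/def2-TZVP//B3LYP-D3(BJ)/def2-SVP in the gas phase and the energies are given in electronic energy, unless something else is named; a barrier is counted from the separated molecules. The members are compared by their exo transition states, and the endo ones are left out. Now the barrier itself. From the methyl member to the methylsulfonyl member the barrier in electronic energy above the separated molecules at ωB97M-V/def2-TZVP//B3LYP-D3(BJ)/def2-SVP in the gas phase goes down by 3.9 kcal/mol, from 22.5 kcal/mol to 18.6 kcal/mol.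

On to the two transition states, one at a time, beginning at the end of the diene beside C2. Which of the two new bonds has come further, C8-O4 or C7-N9? For the vocabulary of this part: bond orders are Wiberg bond orders in the IAO basis and charges are IAO charges, at B3LYP-D3(BJ)/def2-SVP. At the transition state of the methyl member, C8-O4 is less advanced than C7-N9. Turning to the methylsulfonyl group on C2, C7-N9 is further along than C8-O4 at the transition state of the methylsulfonyl member.

Next, the numbers behind those two bonds: their distances, and the charges on the four atoms they join. The two members are about the same in the C7-N9 distance, the C8-O4 distance, the charge on C7, the charge on C8, the charge on N9 and the charge on O4, all at the transition state. And the place of the saddle point along the path? The transition state is early in both members.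

Both members end in the six-membered ring drawn above, each with its own group on C2. How much energy separates the two ends of the step? The reaction energy in electronic energy between the separate, relaxed molecules of the two sides at ωB97M-V/def2-TZVP//B3LYP-D3(BJ)/def2-SVP in the gas phase for the methyl member, -35.8 kcal/mol, and that for the methylsulfonyl member, -34.9 kcal/mol, are about the same.

Last comes the barrier pair from the geometry calculations, to read beside the opening gap: the barrier in electronic energy above the separated molecules at B3LYP-D3(BJ)/def2-SVP in the gas phase for the methyl member, 12.1 kcal/mol, is higher than that for the methylsulfonyl member, 8.5 kcal/mol.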